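`FC(F)(F)[C:2]([O:4][CH2:5][C:9](Oc1ccccc1)=[CH2:7])=[NH:3]`

Let us start with what sits where on the board. C2 carries a trifluoromethyl group, and C9 carries a phenoxy group. C2 is double-bonded to N3, which bears one hydrogen, and singly bonded to O4. From O4 the chain runs through the methylene carbon C5 to C9, and C9 is double-bonded to the methylene end C7. We write the whole step out: `FC(F)(F)[C:2]([O:4][CH2:5][C:9](Oc1ccccc1)=[CH2:7])=[NH:3]>>FC(F)(F)[C:2](=[O:4])[NH:3][CH2:7][C:9](Oc1ccccc1)=[CH2:5]`.

The step drawn here, read from left to right, is a [3,3]-sigmatropic rearrangement of an allylic imidate to an amide (the Overman type).

We can read the changes straight off the drawing. N3-C7 forms and O4-C5 breaks. C2-O4 rises to a double bond and N3-C2 drops to a single bond. C5-C9 rises to a double bond and C9-C7 drops to a single bond.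

Now we bring in the forecaster, who had only these structures to go on. The forecaster reasoned that the new carbon-oxygen double bond and the amide would release a great deal of energy. It concluded that the transition state should be early. The forecaster argued that the trifluoromethyl group would make C2 a good acceptor of electrons as O4 lets go of C5. It also reasoned that the phenoxy group would help the allyl fragment tolerate positive charge (probably a mistake, as the group sits on the middle carbon C9 and an allyl cation carries its charge mainly at its ends), so O4-C5 should break ahead of the forming N3-C7. The forecaster judged that no charged or diradical species would be stable enough to sit on the path, so the path should pass a single saddle in one stage. The forecaster assumed that the step would need heating without a catalyst, and it thought the phenoxy group would moderate the barrier.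

Let us walk the path and see. The level is B3LYP-D3(BJ)/def2-SVP in the gas phase, the energies are given in electronic energy and a barrier is counted from the minimum at the reactant end of the path, unless something else is named. Bond orders are Wiberg bond orders in the IAO basis. We keep our eyes on N3-C7 and O4-C5: 27% into the stretch of the path in which the bonds change, the electronic energy at B3LYP-D3(BJ)/def2-SVP in the gas phase stands at 29.0 kcal/mol above the minimum at the reactant end of the path; N3-C7 is 2.39 Å long (bond order 0.14), O4-C5 is 1.82 Å long (0.59).

Where does the transition state lie? 45% of the stretch of the path in which the bonds change lies before the transition state. The blind forecast that the transition state would be early does not hold: at the transition state the two forming and breaking bonds stand, on average, at 47% of their change in bond order; under 40% counts as early and over 60% as late, so it is central; the per cent of the stretch measures something else, the place on the way. The reacting atoms there form a ring of six atoms, in a chair.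

How high is the climb? The calculation gives a barrier of 39.2 kcal/mol in electronic energy above the minimum at the reactant end of the path at ωB97M-V/def2-TZVP//B3LYP-D3(BJ)/def2-SVP in the gas phase. Beside it we write a barrier of 33.1 kcal/mol in electronic energy above the minimum at the reactant end of the path at B3LYP-D3(BJ)/def2-SVP in the gas phase. The blind forecast of 26.0 kcal/mol for the barrier in electronic energy above the minimum at the reactant end of the path at B3LYP-D3(BJ)/def2-SVP in the gas phase proved 7.1 kcal/mol too low.

Which bond moves first, O4-C5 or N3-C7? The blind forecast that O4-C5 would change before N3-C7 along the path holds: along the path O4-C5 changes before N3-C7. On the board we can mark both: O4-C5 has made half of its change by 36% of the stretch of the path in which the bonds change, and N3-C7 has made half of its change by 58% of that stretch. The blind forecast that the path would run in one stage holds: along the path the bonds change in one stage.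

We return to N3-C7 and O4-C5 once more: 97% into the stretch of the path in which the bonds change, the electronic energy at B3LYP-D3(BJ)/def2-SVP in the gas phase stands at 6.3 kcal/mol above the minimum at the reactant end of the path; N3-C7 is 1.54 Å long (bond order 0.91), O4-C5 is 2.49 Å long (0.03). At 97% of that stretch the path is not yet at its end: the energy there lies 26.6 kcal/mol above the minimum at the product end of the path. The two minima differ by a reaction energy that comes to -20.3 kcal/mol in electronic energy between the minima at the two ends of the path at B3LYP-D3(BJ)/def2-SVP in the gas phase.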